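`C/[N:2]=[C:4](N)/[C:9](C)=[CH:7]/O`

One bond has to be made in this step, C7-N2, and none has to be broken. Around it the drawn structures shift their double bonds. C4-N2 drops to a single bond, C4-C9 rises to a double bond, and C9-C7 drops to a single bond. The open chain `C/[N:2]=[C:4](N)/[C:9](C)=[CH:7]/O` thereby turns into the cyclic `C[N:2]1[C:4](N)=[C:9](C)[CH:7]1O`, in which N2 still bears its methyl group, C4 its amino group, C9 its methyl group and C7 its hydroxyl group. At the saddle point the reacting atoms N2, C4, C9 and C7 form a ring of four atoms.

The saddle point and the minima on both sides of it were optimised at B3LYP-D3(BJ)/def2-SVP in the gas phase. Every other level discussed below is a single point on those structures. Two questions are then open. How high is the barrier to this ring closure at the level of the geometries? What does each of the other levels give for it, and for the energy of the product against the reactant?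

A convention is needed at this point: energies are given in electronic energy at B3LYP-D3(BJ)/def2-SVP in the gas phase, unless something else is named, and a barrier is counted from the minimum at the reactant end of the path. For the closure of C7-N2 the optimisation itself yields a barrier of 36.7 kcal/mol in electronic energy above the minimum at the reactant end of the path at B3LYP-D3(BJ)/def2-SVP in the gas phase. The single points on the same set of structures come next, with a barrier of 39.2 kcal/mol in electronic energy above the minimum at the reactant end of the path at M06-2X/def2-TZVP//B3LYP-D3(BJ)/def2-SVP in the gas phase. The remaining level returns a barrier of 37.3 kcal/mol in electronic energy above the minimum at the reactant end of the path at ωB97M-V/def2-TZVP//B3LYP-D3(BJ)/def2-SVP in the gas phase.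

The reaction energies are taken in the same order of levels. Between open chain and ring the calculation finds a reaction energy of 19.7 kcal/mol in electronic energy between the minima at the two ends of the path at B3LYP-D3(BJ)/def2-SVP in the gas phase. The first of the single-point levels has a reaction energy of 17.7 kcal/mol in electronic energy between the minima at the two ends of the path at M06-2X/def2-TZVP//B3LYP-D3(BJ)/def2-SVP in the gas phase. The other one has a reaction energy of 16.6 kcal/mol in electronic energy between the minima at the two ends of the path at ωB97M-V/def2-TZVP//B3LYP-D3(BJ)/def2-SVP in the gas phase.

What remains is each shift of the barrier against the level of the geometries, for this saddle point alone. Set against B3LYP-D3(BJ)/def2-SVP, M06-2X/def2-TZVP//B3LYP-D3(BJ)/def2-SVP raises the barrier, counted from the minimum at the reactant end of the path, by 2.5 kcal/mol, both in electronic energy in the gas phase. Set against B3LYP-D3(BJ)/def2-SVP, ωB97M-V/def2-TZVP//B3LYP-D3(BJ)/def2-SVP moves the barrier, counted from the minimum at the reactant end of the path, by 0.7 kcal/mol, which counts as about the same, both in electronic energy in the gas phase.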